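`COC[C@@H:4]1[CH:5]=[CH:9][CH2:2][S@@:1](=O)[O:6]1>>COC/[CH:4]=[CH:5]/[CH:9]=[CH2:2].O=[S:1]=[O:6]`

`O=[N+]([O-])c1cccc([C@H:4]2[CH:5]=[CH:9][CH2:2][S@:1](=O)[O:6]2)c1>>O=[N+]([O-])c1cccc(/[CH:4]=[CH:5]/[CH:9]=[CH2:2])c1.O=[S:1]=[O:6]`

The two reactions drawn here belong to one class: read from left to right, each is a retro-hetero-Diels-Alder loss of sulfur dioxide from a sultine to a diene.

The ring is the same in both reactions. It has six members and runs from S1 through C2, C9, C5, C4 and O6 back to S1. C2 is a methylene carbon, C9 and C5 share the double bond of the ring, and S1 carries one further oxygen outside the ring. As drawn, C4 and S1 are both stereocentres. In the single step drawn, two bonds break, C2-S1 and C4-O6, and the ring comes apart into two molecules. C2-C9 rises to a double bond, C5-C4 rises to a double bond, O6-S1 rises to a double bond, and C9-C5 drops to a single bond.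

The one group that is changed stands directly on C4, an atom of the breaking C4-O6 bond. In the methoxymethyl member, C4 bears a methylene carbon that carries a methoxy group. In the 3-nitrophenyl member, C4 is bonded directly to a benzene ring, and the nitro group stands meta to that point of attachment.

One product of each reaction is sulfur dioxide, which holds S1, O6 and the second oxygen. The other is a diene with the chain C4, C5, C9, C2, which has a methylene end at C2, a trans double bond at C4-C5, and the group of its member still on C4.

A barrier means, for both members, the height above the reactant at its lowest located minimum; a gap is called only where it is larger than 1.0 kcal/mol; each structure is the one optimised in the gas phase, and the solvent model is laid on it by a single point; every barrier below is an electronic energy at B3LYP-D3(BJ)/def2-SVP.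

In the gas phase the calculation gives 19.0 kcal/mol for the methoxymethyl member and 15.9 kcal/mol for the 3-nitrophenyl member: the 3-nitrophenyl member has the lower one, by 3.1 kcal/mol.

The barriers in a conductor-like polarizable continuum model of acetonitrile are 19.5 kcal/mol for the methoxymethyl member and 15.9 kcal/mol for the 3-nitrophenyl member; the gap is 3.6 kcal/mol, and the lower barrier is the 3-nitrophenyl member's.

The methoxymethyl member's barrier moves by +0.5 kcal/mol from the gas phase to the conductor-like model of acetonitrile, the 3-nitrophenyl member's by 0.0 kcal/mol: the gap (the 3-nitrophenyl member's barrier less the methoxymethyl member's) goes from -3.1 kcal/mol to -3.6 kcal/mol and so moves by 0.5 kcal/mol.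

Among 240 counted pairs that 221 reactions of the class form, barriers move by 0.5 kcal/mol in the median, gaps by 0.3 kcal/mol, each taken without its sign; in eight of ten pairs the gap moves by 0.7 kcal/mol at most; 117 of the pairs have a gap that is called in the gas phase: in the conductor-like model of acetonitrile the order is kept in 109 of these, turned round in none and too close to call in 8; this pair is one of those counted.

Should a further pair of this class come up, the estimate of the gap in the conductor-like model of acetonitrile is the gap in the gas phase, to within 0.7 kcal/mol in eight cases of ten; a barrier by itself moves by 0.5 kcal/mol in the median, more than a gap (0.3 kcal/mol) but less than twice as far; the 0.7 kcal/mol comes from the spread of the gaps' moves and holds nothing of the error of the continuum model.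

For this pair the gap's move is 0.5 kcal/mol: within the 0.7 kcal/mol of eight in ten; and the order stands: the lower barrier is the 3-nitrophenyl member's in the gas phase and in the conductor-like model of acetonitrile.

How often such an estimate holds was counted on some computed cases of the class; for further cases it may hold less often.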